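Notes to self on the hydroxyl shift in `O[C:8](O)=[CH:5][C:4](=[O:1])[OH:7]`. Start with what sits where. C8 carries two hydroxyl groups and is double-bonded to C5. C5 has one hydrogen and is single-bonded to C4. C4 is the acid carbon: a double bond to O1 and a single bond to the hydroxyl oxygen O7. In the product `O[C:8](O)([OH:7])[CH:5]=[C:4]=[O:1]` the hydroxyl group of O7 has moved over to C8, which then carries three hydroxyl groups, and C5, C4 and O1 stand in a row of two cumulated double bonds.

Bond bookkeeping from the drawings. C8-O7 forms. O7-C4 breaks. C8-C5 drops to a single bond. C5-C4 rises to a double bond. The reacting atoms C8, C5, C4 and O7 make a ring of four atoms at the transition state.

What would one guess from the drawings alone? The forecaster reasoned that an oxygen bridging C4 and C8 in a four-membered arrangement could not keep good overlap with both carbons at once, so the shift should be costly. It also expected the product side to be unfavourable, since the acid group and the conjugation of the reactant would be given up. The forecaster concluded that the transition state should sit late. On timing, the forecaster thought that C8 with its two hydroxyl groups would be reluctant to take a new oxygen until the leaving bond had stretched. The forecaster held that C4 could carry partial positive character with help from O1. It therefore expected O7-C4 to change before C8-O7, in one continuous motion that should have no intermediate.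

Two conventions before any number. For the energies: unless something else is named, an energy here is an electronic energy at B3LYP-D3(BJ)/def2-SVP in the gas phase, and a barrier is counted from the minimum at the reactant end of the path. For the bonding: the bond orders are of Wiberg's kind, in the IAO basis.

Now walk the path from the reactant end, keeping an eye on how O7 stands between its two carbons. On the way up, 26% into the stretch of the path in which the bonds change, the electronic energy at B3LYP-D3(BJ)/def2-SVP in the gas phase stands at 41.4 kcal/mol above the minimum at the reactant end of the path; C8-O7 is 2.22 Å long (bond order 0.10), O7-C4 is 1.45 Å long (0.86).

Next thing to look for is the top. The calculation gives a 47.2 kcal/mol barrier in electronic energy above the minimum at the reactant end of the path at B3LYP-D3(BJ)/def2-SVP in the gas phase. A single-point check on the same geometry gives a 46.4 kcal/mol barrier in electronic energy above the minimum at the reactant end of the path at ωB97M-V/def2-TZVP//B3LYP-D3(BJ)/def2-SVP in the gas phase. On the height: the blind forecast of 47.0 kcal/mol for the barrier in electronic energy above the minimum at the reactant end of the path at B3LYP-D3(BJ)/def2-SVP in the gas phase came out 0.2 kcal/mol too low, which counts as a hit. On where the top lies: the blind forecast that the transition state would be late does not hold: judged by how far the bond changes have come, the transition state is central.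

Then the two bonds to O7 themselves. According to the calculation, O7-C4 is half changed at 54% of the stretch of the path in which the bonds change, and C8-O7 is half changed at 56% of that stretch. On the sequence: the blind forecast that O7-C4 would change before C8-O7 along the path stays open: the calculation does not settle it.

What does the product end look like, with O7 at its new carbon? There, 99% into the stretch of the path in which the bonds change, the electronic energy at B3LYP-D3(BJ)/def2-SVP in the gas phase stands at 25.8 kcal/mol above the minimum at the reactant end of the path; C8-O7 is 1.43 Å long (bond order 0.91), O7-C4 is 2.36 Å long (0.04).

Last item, the profile as a whole: the blind forecast that the path would run in one stage holds: the path has a single stage.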